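Which groups sit on the reacting atoms? Read the drawing, and nothing else yet: `C[Si](C)(C)[CH2:8][c:6]1[n:7][o:1][c:9](=O)[o:3]1>>C[Si](C)(C)[CH2:8][N:7]=[C:6]=[O:3].O=[C:9]=[O:1]`. C8 is a methylene carbon that bears the trimethylsilyl group, and it hangs on C6. C6 also carries N7 and O3 in the ring, N7 is joined to O1, and O1 and O3 both flank the carbonyl carbon C9. The drawn ring has five members. As drawn, from left to right, this step is a loss of carbon dioxide from a dioxazolone to an isocyanate (the Lossen type). As drawn, C8-N7 forms, while C8-C6, N7-O1 and C9-O3 break. C6-O3 and O1-C9 rise to double bonds, and C6-N7 stays double.

What may one infer from the structures alone? From the structures one would expect N7-O1 to be the weakest link in the ring. The forecaster reasoned that the path should open with a stretch of N7-O1, and that the electron-poor nitrogen left behind should pull C8 across. It reasoned that C9-O3 would lengthen only once N7-O1 was largely gone and the shift of C8 was under way. The forecaster pictured two stages on the path: cleavage of N7-O1, then loss of carbon dioxide with the shift of C8. The forecaster judged that the transition state would be central because the breaking of one weak bond should dominate it. The forecaster assumed that the silyl group would ease the shift and leave the opening stretch alone, and it guessed a figure for the barrier on that footing.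

Now the path itself, taken from the reactant end. By bond order is meant the Wiberg bond order in the IAO basis. Barriers are counted from the minimum at the reactant end of the path; unless something else is named they are given in electronic energy, in the gas phase, at B3LYP-D3(BJ)/def2-SVP. Where do N7-O1 and C9-O3 stand on the climb? At 25% of the stretch of the path in which the bonds change the electronic energy at B3LYP-D3(BJ)/def2-SVP in the gas phase is 33.8 kcal/mol above the minimum at the reactant end of the path, with C8-N7 at 2.29 Å (bond order 0.07), C8-C6 at 1.52 Å (0.95), N7-O1 at 1.76 Å (0.59), C9-O3 at 1.97 Å (0.36). The guess that C9-O3 would lengthen only once N7-O1 was largely gone and the shift of C8 was under way does not hold. And where does the transition state lie on this stretch? The transition state comes at 38% of the stretch of the path in which the bonds change. The blind forecast that the transition state would be central holds: judged by how far the bond changes have come at the transition state, 46% on average (under 40% early, over 60% late), the transition state is central; the per cent of the stretch says where it lies on the way, which is another measure.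

How high does that saddle point stand? The calculation gives a 41.8 kcal/mol barrier in electronic energy above the minimum at the reactant end of the path at ωB97M-V/def2-TZVP//B3LYP-D3(BJ)/def2-SVP in the gas phase. Beside it stands a 38.1 kcal/mol barrier in electronic energy above the minimum at the reactant end of the path at B3LYP-D3(BJ)/def2-SVP in the gas phase. The blind forecast of 27.0 kcal/mol for the barrier in electronic energy above the minimum at the reactant end of the path at B3LYP-D3(BJ)/def2-SVP in the gas phase came out 11.1 kcal/mol too low.

Now test the sequence, one pair of bonds at a time. Does C9-O3 move ahead of C8-N7? Along the path C9-O3 changes before C8-N7. And does N7-O1 move ahead of C8-C6? Along the path N7-O1 changes before C8-C6. What of the two ring bonds, N7-O1 against C9-O3? The blind forecast that N7-O1 would change before C9-O3 along the path has the numbers leaning against it: on the climb they put C9-O3 ahead, though not by enough on every measure for a firm call. The shape of the path comes next: the forecast that the path would run in two stages does not hold: the path runs in one stage.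

Has C8 left C6 for N7 at the far side of the stretch? At 98% of the stretch of the path in which the bonds change the electronic energy at B3LYP-D3(BJ)/def2-SVP in the gas phase is 8.7 kcal/mol below the minimum at the reactant end of the path, with C8-N7 at 1.54 Å (bond order 0.86), C8-C6 at 2.07 Å (0.09), N7-O1 at 2.81 Å (0.00), C9-O3 at 2.56 Å (0.01). The point at 98% of that stretch is not the path's end: its energy stands 31.3 kcal/mol above the minimum at the product end of the path. The whole step shows a reaction energy of -40.0 kcal/mol in electronic energy between the minima at the two ends of the path at B3LYP-D3(BJ)/def2-SVP in the gas phase.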